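`CCOC(=O)[CH2:1][C:8](=O)[CH:7]=[N+:4]=[N-:5]`

Which of the bonds C1-C7, C1-C8 and C7-N4 have to be made, and which broken, in `CCOC(=O)[CH2:1][C:8](=O)[CH:7]=[N+:4]=[N-:5]>>CCOC(=O)[CH2:1][CH:7]=[C:8]=O.[N:4]#[N:5]`?

The step drawn here, read from left to right, is a Wolff rearrangement.

C1-C7 forms; C1-C8 and C7-N4 break.

What is the starting molecule? It is a diazo ketone that is also an ethyl ester. Its chain runs from the ester carbonyl carbon through the methylene carbon C1 to the ketone carbon C8, which carries a doubly bonded oxygen, and on to C7, which carries one hydrogen and the diazo group. In that group N4, bonded to C7, has a formal positive charge, and the terminal N5 has a formal negative charge.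

Which atom changes its partner? C1, with its two hydrogens and the ester group, passes from C8 to C7.

What comes out? Two neutral molecules: a ketene and dinitrogen. In the ketene, C7 carries C1 and one hydrogen, and C8-C7 rises to a double bond, with C8 doubly bonded to oxygen as well. N4-N5 is drawn double on the left and triple on the right.

As its zero a barrier has the reactant at its lowest located minimum; all barriers rest on electronic energies from B3LYP-D3(BJ)/def2-SVP; nothing was optimised in a solvent model: the gas-phase geometries are kept, and the energy in such a model is computed on them as they are.

This step has a barrier of 47.7 kcal/mol in a conductor-like polarizable continuum model of acetonitrile and one of 48.3 kcal/mol in the SMD (solvation model based on density) continuum model of acetonitrile; the shift with the change of model is +0.6 kcal/mol.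

Looking at all 110 counted steps of this class, this change of model moves the barrier by +0.6 kcal/mol in the median; +0.3 kcal/mol to +0.8 kcal/mol covers eight of ten steps; this step belongs to those counted and lies within that span.

Turning to a further step of this class, the estimate of the barrier in the SMD model of acetonitrile is the value in the conductor-like model of acetonitrile plus 0.6 kcal/mol; that estimate has a margin of 0.3 kcal/mol, the span's greatest distance from the median; the margin tells how well the one model's barrier can stand in for the other's, nothing on either model's accuracy.

Put to this step, the rule gives 47.7 kcal/mol plus 0.6 kcal/mol, or 48.3 kcal/mol: to the tenth the barrier computed in the SMD model of acetonitrile; without the 0.6 kcal/mol of the rule the gap is 0.6 kcal/mol. On the same geometries the more reliable ωB97M-V/def2-TZVP puts this step's gas-phase barrier 11.1 kcal/mol lower than B3LYP-D3(BJ)/def2-SVP does.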